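Before any number is trusted, it pays to see what the drawing alone commits us to. The reactant is `C/[CH:4]=[CH:5]/[CH2:1][O:3]/[CH:8]=[CH:7]/[N+](=O)[O-]`, the product `C[C@H:4]([CH:5]=[CH2:1])[C@@H:7]([N+](=O)[O-])[CH:8]=[O:3]`. In the reactant, O3 links two unsaturated pieces. On one side stands the methylene carbon C1, joined to C5, which is double-bonded to C4, and C4 carries a methyl group. On the other side O3 is bonded to C8, which is double-bonded to C7, and C7 carries the nitro group. The chain C4, C5, C1, O3, C8, C7 thus has six members, and its two ends are the methyl-bearing carbon and the nitro-bearing carbon.

What must happen to reach the product? C7-C4 forms. O3-C1 breaks. C8-O3 rises to a double bond, giving the aldehyde, and C1-C5 rises to a double bond, giving the terminal vinyl group. C7-C8 drops to a single bond, and C5-C4 drops to a single bond. In the computed transition state the reacting atoms form a ring of six atoms, in the boat shape.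

The drawing leaves the rest open. Do the new bond and the broken bond change together, or one after the other? Where along the way does the transition state lie? How high is the barrier?

Two conventions have to be fixed, or the numbers mean nothing. For the bonds, by bond order is meant the Wiberg bond order in the IAO basis, by charge the IAO charge. For the heights, energies are given in electronic energy at B3LYP-D3(BJ)/def2-SVP in the gas phase, unless something else is named, and a barrier is counted from the minimum at the reactant end of the path.

Now the path, from the reactant end. The thing to look at near the start of the stretch is the distance between the two chain ends, set beside the link from oxygen to the methylene carbon. In the calculation, 3% into the stretch of the path in which the bonds change, the electronic energy at B3LYP-D3(BJ)/def2-SVP in the gas phase stands at 16.6 kcal/mol above the minimum at the reactant end of the path; C7-C4 is 2.74 Å long (bond order 0.03), O3-C1 is 1.53 Å long (0.82).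

Where is the top? According to the computed path, the transition state comes at 43% of the stretch of the path in which the bonds change. What has to be known next is where the same two contacts stand beyond the top, on the product side. There, 74% into the stretch of the path in which the bonds change, the electronic energy at B3LYP-D3(BJ)/def2-SVP in the gas phase stands at 20.3 kcal/mol above the minimum at the reactant end of the path; C7-C4 is 2.09 Å long (bond order 0.59), O3-C1 is 2.39 Å long (0.07).

Two points invite a reading of the sequence, but a sceptic wants it settled over the whole path. On that count, along the path C7-C4 lags behind O3-C1.

That leaves the height. The path's own top corresponds to a barrier in electronic energy above the minimum at the reactant end of the path at B3LYP-D3(BJ)/def2-SVP in the gas phase that comes to 27.4 kcal/mol. How firm is such a figure? A second energy evaluation on the same geometries yields a barrier in electronic energy above the minimum at the reactant end of the path at ωB97M-V/def2-TZVP//B3LYP-D3(BJ)/def2-SVP in the gas phase that comes to 33.5 kcal/mol.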